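The bonds to be made and broken, named by their atom labels, are read off the drawn reaction `C[C:6](=[O:9])[N-:7][N+:8]#[C:5]C(F)(F)F>>C[c:6]1[o:9][c:5](C(F)(F)F)[n:8][n:7]1`. The step drawn here, read from left to right, is a ring closure of an N-acyl nitrile imine to a 1,3,4-oxadiazole. C5-O9 forms, and it joins the two ends of an open chain. On the reactant side that chain runs O9, C6, N7, N8, C5. O9 is doubly bonded to C6, which carries a methyl group. C6 is singly bonded to N7, an atom with a formal negative charge. N7 is singly bonded to N8, an atom with a formal positive charge. N8 is triply bonded to C5, which carries the trifluoromethyl group. The molecule as a whole is neutral. On the product side stands a neutral five-membered ring that contains one oxygen and two adjacent nitrogens, with no formal charge on any atom. O9 now lies between the two ring carbons, one bearing the methyl group and the other the trifluoromethyl group. In the drawing of this ring with alternating bonds, C6-O9 drops to a single bond and N7-C6 rises to a double bond. C5-N8, triple on the reactant side, is a double bond on the product side.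

Reaction energies are differences between the reactant and the product, each at its lowest located minimum; one set of geometries, optimised at B3LYP-D3(BJ)/def2-SVP, serves both levels; the comparison is of electronic energies in the gas phase. At B3LYP-D3(BJ)/def2-SVP this step's reaction energy is -36.8 kcal/mol; at ωB97M-V/def2-TZVP it is -47.8 kcal/mol, a shift of -11.0 kcal/mol. Over 134 counted steps of this class, the median shift is -8.9 kcal/mol, with eight of ten between -9.7 kcal/mol and -8.1 kcal/mol; this step, one of those counted, lies under that span. On a further step of the class, its reaction energy at B3LYP-D3(BJ)/def2-SVP less 8.9 kcal/mol stands for the one at ωB97M-V/def2-TZVP, allowing 0.8 kcal/mol, that span's farthest reach from its median; it is the shift's spread that the margin measures: how near either level comes to the true value is another matter. On this step: -36.8 kcal/mol less 8.9 kcal/mol gives -45.7 kcal/mol; the calculation at ωB97M-V/def2-TZVP has -47.8 kcal/mol; the two values lie 2.1 kcal/mol apart, outside the margin.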